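`O=[C:4]=[C:8](Cl)Cl.O=[C:9]=[C:7](Cl)Cl`

Each reactant carries two chlorine atoms on its terminal carbon, C8 in one molecule and C7 in the other, and next to that carbon stands a central carbon, C4 or C9, doubly bonded to oxygen. The step as drawn is `O=[C:4]=[C:8](Cl)Cl.O=[C:9]=[C:7](Cl)Cl>>O=[C:4]1[C:8](Cl)(Cl)[C:9](=O)[C:7]1(Cl)Cl`. The step drawn here, read from left to right, is a [2+2] cycloaddition of two ketenes to a cyclobutane-1,3-dione. Bonds C8-C9 and C4-C7 form in this step, and the drawn C8-C4 and C7-C9 double bonds each drop to a single bond. The product is a four-membered ring with its two carbonyl groups across from each other and its two dichlorinated carbons across from each other.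

The forecaster reasoned that one partner would act as the nucleophile through its chlorinated carbon toward the carbonyl carbon of the other. It reasoned that the chlorines would pull electron density away and make that carbonyl carbon more electrophilic. Such a pull should lower the barrier against that of the parent ketene. The forecaster thought the chlorines would also exact a price in the transition state and the product. The barrier was expected to stay below what a synchronous closure would demand. For the reaction energy, the forecaster argued that trading two pi bonds for two sigma bonds should be strongly favorable. It thought the four-membered ring would give back part of that gain. The step was expected to be clearly downhill.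

What follows is electronic energy at ωB97M-V/def2-TZVP on geometries from B3LYP-D3(BJ)/def2-SVP in the gas phase wherever nothing else is named, with each barrier counted from the separated molecules. For the saddle point of this step the calculation gives a barrier of 13.0 kcal/mol in electronic energy above the separated molecules at ωB97M-V/def2-TZVP//B3LYP-D3(BJ)/def2-SVP in the gas phase. The blind forecast of 24.0 kcal/mol for the barrier in electronic energy above the separated molecules at ωB97M-V/def2-TZVP//B3LYP-D3(BJ)/def2-SVP in the gas phase came out 11.0 kcal/mol too high.

The same saddle point can be quoted in other kinds of energy. The first correction gives a barrier of 13.2 kcal/mol in electronic energy with zero-point energy above the separated molecules at ωB97M-V/def2-TZVP//B3LYP-D3(BJ)/def2-SVP in the gas phase. The next kind brings a barrier of 12.9 kcal/mol in enthalpy above the separated molecules at ωB97M-V/def2-TZVP//B3LYP-D3(BJ)/def2-SVP in the gas phase. The step then shows a barrier of 25.8 kcal/mol in free energy (harmonic, 1 atm) above the separated molecules at ωB97M-V/def2-TZVP//B3LYP-D3(BJ)/def2-SVP in the gas phase. The treatment of low modes after Grimme gives each vibration an entropy between that of a harmonic oscillator and that of a free rotor, closer to the rotor the softer the vibration, while zero-point energy and enthalpy stay harmonic. With that treatment the step carries a barrier of 26.4 kcal/mol in free energy (low modes after Grimme, 1 atm) above the separated molecules at ωB97M-V/def2-TZVP//B3LYP-D3(BJ)/def2-SVP in the gas phase. A change of standard state gives a barrier of 23.9 kcal/mol in free energy (harmonic, 1 M) above the separated molecules at ωB97M-V/def2-TZVP//B3LYP-D3(BJ)/def2-SVP in the gas phase. The same change under the Grimme treatment gives a barrier of 24.5 kcal/mol in free energy (low modes after Grimme, 1 M) above the separated molecules at ωB97M-V/def2-TZVP//B3LYP-D3(BJ)/def2-SVP in the gas phase.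

All of these figures share one zero. The other zero in the calculation gives a barrier of 17.8 kcal/mol in electronic energy above the complex of the two partners at ωB97M-V/def2-TZVP//B3LYP-D3(BJ)/def2-SVP in the gas phase. From that zero, the Grimme treatment gives a barrier of 18.3 kcal/mol in free energy (low modes after Grimme, 1 M) above the complex of the two partners at ωB97M-V/def2-TZVP//B3LYP-D3(BJ)/def2-SVP in the gas phase. Counted from the complex of the two partners the barrier in electronic energy at B3LYP-D3(BJ)/def2-SVP in the gas phase is 7.9 kcal/mol higher than counted from the separated molecules. Keep basis-set superposition in mind: with a double-zeta basis, partners that sit close use each other's basis functions, so the complex and the saddle point both come out a few kcal/mol too low relative to the separated molecules.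

The step shows a -34.7 kcal/mol reaction energy in electronic energy between the minima at the two ends of the path at ωB97M-V/def2-TZVP//B3LYP-D3(BJ)/def2-SVP in the gas phase. It also shows a -32.1 kcal/mol reaction energy in electronic energy between the minima at the two ends of the path at B3LYP-D3(BJ)/def2-SVP in the gas phase. The calculation further has a -39.6 kcal/mol reaction energy in electronic energy between the separate, relaxed molecules of the two sides at ωB97M-V/def2-TZVP//B3LYP-D3(BJ)/def2-SVP in the gas phase. The blind forecast of -24.0 kcal/mol for the reaction energy in electronic energy between the separate, relaxed molecules of the two sides at ωB97M-V/def2-TZVP//B3LYP-D3(BJ)/def2-SVP in the gas phase came out 15.6 kcal/mol too high.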